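Student: When `CC(C)C#[N+][O-]` meets `C=C(C)Cl`, which way round does the new ring close, and what does the calculation say about it?

Tutor: Start with what the two paths share. The partners are the same in both, drawn with their labels as `CC(C)[C:5]#[N+:3][O-:6]` and `C[C:8](Cl)=[CH2:9]`. The first molecule has a chain of three atoms, C5, N3 and O6, with a triple bond between C5 and N3, a formal positive charge on N3 and a formal negative charge on O6. An isopropyl group is attached to C5. The second molecule has one double bond, C8-C9. C8 carries a methyl group and a chlorine atom, and C9 is a methylene end.

In both paths, C5 and O6 each bond to one of these two carbons. C5-N3 drops to a double bond, C8-C9 drops to a single bond, and a ring closes through C5, N3, O6, C8 and C9. That drawn ring has five atoms. The methyl group and the chlorine atom stay on C8 both ways, and the isopropyl group stays on C5. At the transition state of each path, too, the reacting atoms form a ring of five atoms.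

The paths part over one thing: which end of the double bond goes to which end of the three-atom chain. On the substituted carbon at carbon path, C5-C8 forms and O6-C9 forms, as in `CC(C)[C:5]#[N+:3][O-:6].C[C:8](Cl)=[CH2:9]>>CC(C)[C:5]1=[N:3][O:6][CH2:9][C@:8]1(C)Cl`. The product is `CC(C)[C:5]1=[N:3][O:6][CH2:9][C@:8]1(C)Cl`, with C8 bonded to C5 and C9 bonded to O6. On the substituted carbon at oxygen path, C5-C9 forms and O6-C8 forms, as in `CC(C)[C:5]#[N+:3][O-:6].C[C:8](Cl)=[CH2:9]>>CC(C)[C:5]1=[N:3][O:6][C@:8](C)(Cl)[CH2:9]1`. The product is `CC(C)[C:5]1=[N:3][O:6][C@:8](C)(Cl)[CH2:9]1`, with C8 bonded to O6 and C9 bonded to C5.

For tracking the new bonds, bond orders are Wiberg bond orders in the IAO basis, at B3LYP-D3(BJ)/def2-SVP. That leaves these questions. How long is each new bond at each transition state, and how far has it come? How high is each barrier? How do the two products compare?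

Take the substituted carbon at carbon path. The optimised structure has C5-C8 at 2.18 Å and O6-C9 at 2.24 Å at the transition state of the substituted carbon at carbon path. C5-C8 has made 32% of its change in bond order, and O6-C9 has made 29% of its change in bond order.

Now turn to the other orientation, where the partners of C8 and C9 are exchanged. The computed structure has C5-C9 at 2.17 Å and O6-C8 at 2.41 Å at the transition state of the substituted carbon at oxygen path. C5-C9 has made 32% of its change in bond order, and O6-C8 has made 19% of its change in bond order.

Where do these two saddle points stand on the way from the partners to the products? The transition state is early in both paths.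

How high are the barriers? Energies are given in electronic energy at ωB97M-V/def2-TZVP//B3LYP-D3(BJ)/def2-SVP in the gas phase, unless something else is named, and a barrier is counted from the separated molecules. Going from the substituted carbon at carbon path to the substituted carbon at oxygen path lowers the barrier in electronic energy above the separated molecules at ωB97M-V/def2-TZVP//B3LYP-D3(BJ)/def2-SVP in the gas phase by 2.4 kcal/mol, from 17.0 kcal/mol to 14.6 kcal/mol.

Which of the two comes out in front? The substituted carbon at oxygen path is favoured over the substituted carbon at carbon path, of the paths computed.

Now the products, each set against the same two partners. The reaction energy in electronic energy between the separate, relaxed molecules of the two sides at ωB97M-V/def2-TZVP//B3LYP-D3(BJ)/def2-SVP in the gas phase on the substituted carbon at carbon path, -46.2 kcal/mol, is higher than that on the substituted carbon at oxygen path, -53.0 kcal/mol.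

The geometry optimisation has barriers of its own, and there the barrier in electronic energy above the separated molecules at B3LYP-D3(BJ)/def2-SVP in the gas phase on the substituted carbon at carbon path, 11.8 kcal/mol, is higher than that on the substituted carbon at oxygen path, 9.8 kcal/mol.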